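The question is which bonds change in the step `CO[NH2+:8]/[C:5](=C\Cl)[O-:3].[OH2:2]>>CO[NH:8]/[C:5](=C\Cl)[OH:3].[OH2:2]`, what its transition state looks like and how high its barrier is.

In the first reactant, N8 carries a methoxy group, H8, a second hydrogen and the positive charge, and it is bonded to C5. C5 in turn carries O3, which bears the negative charge, and a double bond to a carbon with one chlorine on it. The other reactant consists of O2, H2 and one further hydrogen. As drawn, from left to right, this step is a proton transfer step of an addition of a nitrogen nucleophile to a heterocumulene (the proton moves in the zwitterion over one relay molecule). Partner A is `CO[NH2+:8]/[C:5]([O-:3])=C\Cl`, which bears O3, C5, N8 and H8, and partner B is `[OH2:2]`, which bears O2 and H2.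

Comparing the two sides, H8 moves from N8 to O2, and H2 moves from O2 to O3. So H8-N8 and O2-H2 break, while H8-O2 and O3-H2 form. O2 thus takes one hydrogen and gives up another, and partner B comes out of the step drawn as it went in. The product keeps N8 on C5 and the double bond to the chlorine-bearing carbon, now with a hydroxyl group on C5. Two questions stand open here: do the four bonds change in one movement, and how long are they at the transition state?

The saddle point shows 1.20 Å for H8-O2 and 1.31 Å for O3-H2 and 1.33 Å for H8-N8 and 1.14 Å for O2-H2 at the transition state. The two breaking bonds begin with H8-N8 measuring 1.05 Å at the reactant end of the path and O2-H2 measuring 0.99 Å, and the two forming bonds end with H8-O2 measuring 0.97 Å at the product end of the path and O3-H2 measuring 1.00 Å.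

The charges are IAO charges and the bond orders are of Wiberg's kind, in the IAO basis, at B3LYP-D3(BJ)/ma-def2-SVP (with p functions on hydrogen). How far has each bond come at the saddle point? The four forming and breaking bonds have made 42% of their change in bond order on average at the transition state, and the transition state is central. For H8 in transit, at the transition state, H8-O2 and H8-N8 are about equally far along. For H2 in transit, at the transition state, O3-H2 and O2-H2 are about equally far along. The structure has a synchronicity of 0.96 at the transition state. O3-C5 is drawn as a single bond on both sides, and the calculation assigns it a bond order of 1.24 for O3-C5 at the transition state. As for the question of one movement, the path has a single stage, and along the path H8-N8 and O2-H2 change together.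

Which frontier-orbital pairing of the two partners spans the narrower gap? The gap from the HOMO of partner B to the LUMO of partner A at B3LYP-D3(BJ)/ma-def2-SVP (with p functions on hydrogen), 8.4 eV, is larger than the gap from the HOMO of partner A to the LUMO of partner B at B3LYP-D3(BJ)/ma-def2-SVP (with p functions on hydrogen), 6.9 eV.

For the energies, what follows is electronic energy at ωB97M-V/def2-TZVP on geometries from B3LYP-D3(BJ)/ma-def2-SVP (with p functions on hydrogen) in a conductor-like polarizable continuum model of water, with each barrier counted from the separated molecules, wherever nothing else is named; the geometries were optimised in that medium too. How high is the barrier? One set of structures, the saddle point and the minima on both sides as optimised at B3LYP-D3(BJ)/ma-def2-SVP (with p functions on hydrogen), gives a barrier in electronic energy above the separated molecules in a conductor-like polarizable continuum model of water of 2.0 kcal/mol at B3LYP-D3(BJ)/ma-def2-SVP (with p functions on hydrogen), 2.8 kcal/mol at B3LYP-D3(BJ)/def2-TZVP and 3.0 kcal/mol at ωB97M-V/def2-TZVP. What does it cost to bend each partner into shape? The electronic distortion energy of partner B at B3LYP-D3(BJ)/ma-def2-SVP (with p functions on hydrogen) in a conductor-like polarizable continuum model of water, 12.5 kcal/mol, is smaller than that of partner A, 26.4 kcal/mol. At that same level of description, the 26.4 kcal/mol of electronic energy to distort partner A, the 12.5 kcal/mol of electronic energy to distort partner B and the electronic interaction energy of -36.9 kcal/mol between them add up to the barrier of 2.0 kcal/mol in electronic energy above the separated molecules at B3LYP-D3(BJ)/ma-def2-SVP (with p functions on hydrogen) in a conductor-like polarizable continuum model of water. Where does the step end? The step closes with a reaction energy that comes to -12.2 kcal/mol in electronic energy between the separate, relaxed molecules of the two sides at ωB97M-V/def2-TZVP//B3LYP-D3(BJ)/ma-def2-SVP (with p functions on hydrogen) in a conductor-like polarizable continuum model of water.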